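`C[C:8]1(C)[O:5][CH:1]=[C:4]1C1CCC1`

A: In both reactions the same ring opens, with two methyl groups on C8 and with O5 joined to C1 and C8. Drawn for one member, the step is `C[C:8]1(C)[O:5][CH:1]=[C:4]1C1CCC1>>C[C:8](C)=[C:4](C1CCC1)[CH:1]=[O:5]`. O5-C8 breaks, O5-C1 rises to a double bond, C4-C8 rises to a double bond, and C1-C4 drops to a single bond.

B: And what differs between the two?

A: The group on C4. One reactant carries cyclobutyl, `C[C:8]1(C)[O:5][CH:1]=[C:4]1C1CCC1`; the other carries trifluoroacetyl, `C[C:8]1(C)[O:5][CH:1]=[C:4]1C(=O)C(F)(F)F`. The group stands on C4, next to C8, the carbon that loses O5.

B: Then two questions. Does that group change how high the barrier is? And does the breaking bond look alike at the two transition states?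

A: The barrier comes first. The setting, unless another is named: electronic energy, ωB97M-V/def2-TZVP//B3LYP-D3(BJ)/def2-SVP, the gas phase; a barrier is measured from the reactant at its lowest located minimum. In the calculation, from the trifluoroacetyl member to the cyclobutyl member the barrier in electronic energy above the reactant at its lowest located minimum at ωB97M-V/def2-TZVP//B3LYP-D3(BJ)/def2-SVP in the gas phase goes up by 7.7 kcal/mol, from 22.4 kcal/mol to 30.1 kcal/mol.

B: Now the bond that breaks. How long is O5-C8 at each transition state?

A: O5-C8 at the transition state of the trifluoroacetyl member, 2.14 Å, is longer than that bond at the transition state of the cyclobutyl member, 2.07 Å, in the optimised structures.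

B: Length is one measure. How far along its change in bond order has that bond come?

A: By bond order is meant the Wiberg bond order in the IAO basis, at B3LYP-D3(BJ)/def2-SVP. The share of its change in bond order that O5-C8 has made at the transition state of the cyclobutyl member, 56%, is smaller than that at the transition state of the trifluoroacetyl member, 64%.

B: Where does each transition state stand on its path?

A: As computed, the transition state of the trifluoroacetyl member is late, and the transition state of the cyclobutyl member is central.

B: And the other end of the step, with the carbonyl at C1 and the double bond C4-C8 in place?

A: Both products keep their group on C4. From reactant to product, the reaction energy in electronic energy between the reactant and the product, each at its lowest located minimum at ωB97M-V/def2-TZVP//B3LYP-D3(BJ)/def2-SVP in the gas phase for the cyclobutyl member, -16.4 kcal/mol, is lower than that for the trifluoroacetyl member, -10.4 kcal/mol.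

B: How does the barrier comparison look at the level of the geometries?

A: There, the barrier in electronic energy above the reactant at its lowest located minimum at B3LYP-D3(BJ)/def2-SVP in the gas phase for the cyclobutyl member, 26.4 kcal/mol, is higher than that for the trifluoroacetyl member, 18.9 kcal/mol.

B: Does the O5-C8 distance at the transition state go along with the barrier here?

A: In this pair the lower barrier in electronic energy above the reactant at its lowest located minimum at ωB97M-V/def2-TZVP//B3LYP-D3(BJ)/def2-SVP in the gas phase goes with the longer O5-C8 distance at the transition state.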